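What the forecaster has in front of it is the drawing of the step, the list of bonds that change, the level and the medium; what it lacks is any number from the calculation. We stand where it stood, so let us put the step on the board: `CCS[C@H]1C[C@@H:1]2[C:2](=O)[O:9][C@H:3]1[CH:4]=[CH:5]2>>O=[C:2]=[O:9].CCS[C@H]1C[CH:1]=[CH:5][CH:4]=[CH:3]1`.

The step drawn here, read from left to right, is a retro-Diels-Alder loss of carbon dioxide from the bicyclic adduct of a 2-pyrone and an alkene.

Let us walk round the left-hand structure. Starting at the carbon that bears the ethylthio group, we pass a methylene carbon, then C1, C5, C4 and C3, and we arrive back at the sulfur-bearing carbon. That is a six-membered carbocycle with a double bond between C4 and C5. C1 and C3 are also bridged by C2 and O9, and C2 carries a carbonyl oxygen as well. On the right we find carbon dioxide and a cyclohexadiene that keeps the ethylthio group. Two bonds break, C1-C2 and C3-O9. C1-C5 and C4-C3 each rise to a double bond, C5-C4 drops to a single bond, and O9-C2 rises to a double bond.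

From these structures the forecaster reasoned toward a barrier. The forecaster reasoned that the departing carbon dioxide would be exceptionally stabilized and that the carbon-oxygen bond would be weaker than a carbon-carbon bond. Both points should ease the climb. The forecaster argued that lone pairs on sulfur could donate slightly as the carbon-oxygen bond lengthened. That donation should lower the barrier by a small amount and leave the mechanism alone. The forecaster judged the barrier from these thoughts and committed to a figure.

For the geometry, the forecaster expected C3-O9 to be the weaker and more polarized of the two breaking bonds. It expected both of them to be strongly stretched at the saddle point, and it assigned each a length. The forecaster reasoned that the breaking bonds would be well stretched while the new pi bonds would only be beginning to form. It concluded that the transition state should sit about midway between reactant and product.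

Now we turn to the calculation, and we begin by fixing our terms. The level is B3LYP-D3(BJ)/def2-TZVP//B3LYP-D3(BJ)/def2-SVP in the gas phase, the energies are given in electronic energy and a barrier is counted from the reactant at its lowest located minimum, unless something else is named.

Let us take the two ends of the step. Between them we have a reaction energy that comes to -11.4 kcal/mol between the separate, relaxed molecules of the two sides, in electronic energy at B3LYP-D3(BJ)/def2-TZVP//B3LYP-D3(BJ)/def2-SVP in the gas phase.

How high is the climb on the way there? The calculation gives a 27.4 kcal/mol barrier above the reactant at its lowest located minimum, in electronic energy at B3LYP-D3(BJ)/def2-TZVP//B3LYP-D3(BJ)/def2-SVP in the gas phase. The blind forecast of 31.0 kcal/mol for the barrier in electronic energy above the reactant at its lowest located minimum at B3LYP-D3(BJ)/def2-TZVP//B3LYP-D3(BJ)/def2-SVP in the gas phase lies 3.6 kcal/mol over the calculated value.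

How far has each breaking bond stretched at the top of that climb? We take the carbon-carbon bond to begin with, and the path carries it from a C1-C2 distance of 1.53 Å at the reactant end of the path to a C1-C2 distance of 1.75 Å at the transition state. The forecast of 2.20 Å for C1-C2 is 0.45 Å longer than the calculated value.

Next comes the carbon-oxygen bond, which goes from a C3-O9 distance of 1.46 Å at the reactant end of the path to a C3-O9 distance of 2.21 Å at the transition state. The forecast of 2.10 Å for C3-O9 is 0.11 Å shorter than the calculated value and counts as a hit.

Lengths tell us where the atoms stand, so let us also ask what the electrons are doing. Charges are IAO charges and bond orders are Wiberg bond orders in the IAO basis, at B3LYP-D3(BJ)/def2-SVP. The two breaking bonds appear in the optimised structure as C1-C2 with a bond order of 0.62 at the transition state and C3-O9 with a bond order of 0.25. Around the ring we read C1-C5 with a bond order of 1.25, C4-C3 with a bond order of 1.40 and C5-C4 with a bond order of 1.47. In the departing bridge we find O9-C2 with a bond order of 1.49.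

Two atoms of that bridge deserve a look beside their reactant values. For O9 we write -0.34 e on O9 at the reactant end of the path and -0.45 e on O9 at the transition state. For C2 we write 0.51 e on C2 at the reactant end of the path and 0.52 e on C2 at the transition state.

How far has each breaking bond come on its way to the product? C1-C2 has covered 33% of the way to its product bond order, and C3-O9 has covered 72% of the way to its product bond order. At the transition state, C3-O9 is further along than C1-C2. Along the path the bonds change in one stage. On average the two breaking bonds stand at 53% of their change in bond order at the transition state. The blind forecast that the transition state would be central holds: this is a central transition state. With the geometries unchanged, a better level, ωB97M-V/def2-TZVP, gives this step a barrier of 37.6 kcal/mol and a reaction energy of -2.9 kcal/mol.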